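Which of the several numbers you can quote is the barrier of this step?

Let us begin with what is drawn: `C[C:6](=[O:10])[C:7](C(F)F)=[C:8]=[O:1].[CH:3]#[CH:2]>>C[c:6]1[o:10][cH:3][cH:2][c:8](=[O:1])[c:7]1C(F)F`. C6 carries a methyl group and is double-bonded to O10. Next to it, C7 carries the difluoromethyl group and is double-bonded to C8, the ketene carbon that also bears O1. The other partner has only hydrogens on C3 and C2, which are joined by a triple bond. The drawing shows two new bonds, O10-C3 and C8-C2. The product is a six-membered ring with the methyl group, the difluoromethyl group and a ring carbonyl group on it.

As drawn, from left to right, this step is a [4+2] cycloaddition of an alpha-oxoketene with an alkyne to a 4H-pyran-4-one.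

From the structures one would expect the ketene to be a highly reactive cumulene. One would also expect the conjugated framework to hold the two ends of the chain close. The forecaster thought that acetylene brings no activating group. The forecaster reasoned that O10 must bond to a carbon that starts nearly neutral. The forecaster judged that these last two points should hold the barrier up. For the energy of the whole step, the forecaster reasoned that two new sigma bonds would replace a carbon-carbon pi bond and a weak cumulene pi system. It expected the conjugated ring to add further delocalization. The forecaster concluded that both should make the reaction energy negative.

For what follows, energies are given in electronic energy at ωB97M-V/def2-TZVP//B3LYP-D3(BJ)/def2-SVP in the gas phase, unless something else is named, and a barrier is counted from the separated molecules. The step has a barrier of 21.8 kcal/mol in electronic energy above the separated molecules at ωB97M-V/def2-TZVP//B3LYP-D3(BJ)/def2-SVP in the gas phase. The blind forecast of 27.0 kcal/mol for the barrier in electronic energy above the separated molecules at ωB97M-V/def2-TZVP//B3LYP-D3(BJ)/def2-SVP in the gas phase came out 5.2 kcal/mol too high.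

The other zero is the complex of the two partners. The same saddle point carries a barrier of 24.7 kcal/mol in electronic energy above the complex of the two partners at ωB97M-V/def2-TZVP//B3LYP-D3(BJ)/def2-SVP in the gas phase. The two zeros can also be compared directly: counted from the complex of the two partners the barrier in electronic energy at B3LYP-D3(BJ)/def2-SVP in the gas phase is 3.9 kcal/mol higher than counted from the separated molecules. Keep basis-set superposition in mind: with a double-zeta basis, partners that sit close use each other's basis functions, so the complex and the saddle point both come out a few kcal/mol too low relative to the separated molecules.

Now keep the geometries and change the method. On the geometries optimised at B3LYP-D3(BJ)/def2-SVP, the saddle point's and those of the minima on both sides, the barrier in electronic energy above the separated molecules in the gas phase comes to 14.7 kcal/mol at B3LYP-D3(BJ)/def2-SVP, 17.5 kcal/mol at PBE0-D3(BJ)/def2-TZVP, 23.3 kcal/mol at ωB97X-D/def2-TZVP and 21.8 kcal/mol at ωB97M-V/def2-TZVP. Put as a shift, in electronic energy in the gas phase, the change from B3LYP-D3(BJ)/def2-SVP to PBE0-D3(BJ)/def2-TZVP//B3LYP-D3(BJ)/def2-SVP raises the barrier, counted from the separated molecules, by 2.8 kcal/mol. In the same way, in electronic energy in the gas phase, the change from B3LYP-D3(BJ)/def2-SVP to ωB97X-D/def2-TZVP//B3LYP-D3(BJ)/def2-SVP raises the barrier, counted from the separated molecules, by 8.6 kcal/mol.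

Solvent comes last. Going from the gas phase to a conductor-like polarizable continuum model of acetonitrile at B3LYP-D3(BJ)/def2-SVP, in electronic energy, raises the barrier, counted from the separated molecules, by 3.0 kcal/mol, while going from the gas phase to the SMD (solvation model based on density) continuum model of acetonitrile at B3LYP-D3(BJ)/def2-SVP, in electronic energy, raises the barrier, counted from the separated molecules, by 2.6 kcal/mol. The second solvent comes next: going from the gas phase to a conductor-like polarizable continuum model of toluene at B3LYP-D3(BJ)/def2-SVP, in electronic energy, raises the barrier, counted from the separated molecules, by 1.7 kcal/mol, and going from the gas phase to the SMD (solvation model based on density) continuum model of toluene at B3LYP-D3(BJ)/def2-SVP, in electronic energy, raises the barrier, counted from the separated molecules, by 1.2 kcal/mol.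

Where does the step lead? The path has a reaction energy of -57.3 kcal/mol in electronic energy between the minima at the two ends of the path at ωB97M-V/def2-TZVP//B3LYP-D3(BJ)/def2-SVP in the gas phase. The two sides show a reaction energy of -60.2 kcal/mol in electronic energy between the separate, relaxed molecules of the two sides at ωB97M-V/def2-TZVP//B3LYP-D3(BJ)/def2-SVP in the gas phase. The path also carries a reaction energy of -63.2 kcal/mol in electronic energy between the minima at the two ends of the path at B3LYP-D3(BJ)/def2-SVP in the gas phase. The blind forecast of -55.0 kcal/mol for the reaction energy in electronic energy between the separate, relaxed molecules of the two sides at ωB97M-V/def2-TZVP//B3LYP-D3(BJ)/def2-SVP in the gas phase came out 5.2 kcal/mol too high.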